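Student: Which bonds have to be made and broken in `CC[C:6]#[N+:1][N-:8]C.CN(C)[C:3]#[N:2]>>CC[c:6]1[n:1][n:8](C)[c:3](N(C)C)[n:2]1`?

Tutor: The bonds to make are C6-N2 and N8-C3. The step drawn here, read from left to right, is a 1,3-dipolar cycloaddition of a nitrile imine to a cyano group. One molecule, `CC[C:6]#[N+:1][N-:8]C`, offers a chain of three atoms, C6, N1 and N8. C6 carries an ethyl group and is drawn with a triple bond to N1. N1 bears the formal positive charge, and N8, joined to N1 by a single bond, bears the formal negative charge and a methyl group. The other molecule, `CN(C)[C:3]#[N:2]`, has C3 triply bonded to N2, and C3 carries a dimethylamino group through its nitrogen. The two new bonds join the ends of the chain to the ends of the cyano group and close a five-membered ring of C6, N1, N8, C3 and N2 in `CC[c:6]1[n:1][n:8](C)[c:3](N(C)C)[n:2]1`. Nothing in the drawing breaks outright: C6-N1 and N2-C3, triple in the reactants, stand as ring bonds in the product. In that ring, N8 with its methyl group is bonded to C3 with its dimethylamino group, and the formal charges on N1 and N8 are gone. The level is B3LYP-D3(BJ)/def2-SVP throughout, and the kind of energy is electronic; as its zero a barrier has the separated molecules; no structure was relaxed in a solvent model: each such model acts on the gas-phase geometries as they are. For this step the calculation gives a barrier of 2.2 kcal/mol in the gas phase and of 5.5 kcal/mol in a conductor-like polarizable continuum model of toluene: a change of +3.3 kcal/mol. Across the 48 steps counted in this class, the median of the shifts is +2.1 kcal/mol, and +1.2 kcal/mol to +2.6 kcal/mol is the span of eight in ten; this step belongs to those counted and lies above that span. Where a further step of this class comes in, add 2.1 kcal/mol to the value in the gas phase, and the result estimates that step's barrier in the conductor-like model of toluene, the margin being 0.9 kcal/mol (so far does the span reach from its median); that margin is on the change of medium alone. This step's barrier by the rule is 2.2 kcal/mol plus 2.1 kcal/mol, which is 4.3 kcal/mol, beside 5.5 kcal/mol computed in the conductor-like model of toluene, a distance of 1.2 kcal/mol, outside the margin; with nothing added the gap would be 3.3 kcal/mol.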